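The forecaster saw the two structures, the bonds that change, and the level and medium of the calculation. It saw no number of the calculation. The step as drawn is `CS[C:2](=O)[O:8]/[CH:1]=[CH:9]\[CH:7]=[N:5]\C>>CS[C:2](=O)[N:5](C)/[CH:7]=[CH:9]\[CH:1]=[O:8]`. The step drawn here, read from left to right, is a 1,5-shift of an acyl group from oxygen to nitrogen.

On the left, C2 bears the methylthio group and a carbonyl oxygen, and its third bond runs to O8. O8 stands on C1, and a chain of C1, C9 and C7 runs on to the imine nitrogen N5, which carries a methyl group. C1 is double-bonded to C9, and C7 is double-bonded to N5. On the right, C2 stands on N5, and the chain ends in an aldehyde group at C1. The methylthio group and the carbonyl oxygen stay on C2, and the methyl group stays on N5. N5-C2 forms and O8-C2 breaks. In the same step C7-C9 rises to a double bond and C1-O8 rises to a double bond. N5-C7 and C9-C1 each drop to a single bond.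

From these structures the forecaster reasoned that the lone pair of N5 should push into C2 and loosen the bond to O8. The pi bonds of the chain were thought to relocate along with this motion. The forecaster argued that a weak enol carbon-oxygen linkage would give way to a strongly stabilised nitrogen-carbonyl linkage. It concluded that the step should be clearly downhill. The forecaster inferred that the transition state should then be central. N5 would have reached a partial bond to C2 and O8 would have loosened by a comparable amount. The two partial bonds at C2 should be of similar length. The forecaster judged the methylthio group to be mildly donating and expected it to soften C2 as an electrophile. N5 with its methyl group was thought to be a reasonable nucleophile and not a strong one. The forecaster expected a further cost from rotating the conjugated chain into a closed cyclic geometry. These considerations would fix the forecaster's number for the barrier.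

For the energies, the level is PBE0-D3(BJ)/def2-SVP//B3LYP-D3(BJ)/def2-SVP in the gas phase and the energies are given in free energy (low modes after Grimme, 1 M), unless something else is named; a barrier is counted from the reactant at its lowest located minimum. The balance of the whole step comes out as a reaction energy of -12.4 kcal/mol in free energy (low modes after Grimme, 1 M) between the separate, relaxed molecules of the two sides at PBE0-D3(BJ)/def2-SVP//B3LYP-D3(BJ)/def2-SVP in the gas phase. The calculation gives an 11.3 kcal/mol barrier in free energy (low modes after Grimme, 1 M) above the reactant at its lowest located minimum at PBE0-D3(BJ)/def2-SVP//B3LYP-D3(BJ)/def2-SVP in the gas phase. The blind forecast of 26.0 kcal/mol for the barrier in free energy (low modes after Grimme, 1 M) above the reactant at its lowest located minimum at PBE0-D3(BJ)/def2-SVP//B3LYP-D3(BJ)/def2-SVP in the gas phase was 14.7 kcal/mol too high.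

What does the geometry look like at the top of the climb? The two bonds at C2 come up next. The optimised saddle point has an N5-C2 distance of 1.86 Å at the transition state. The forecast of 1.95 Å for N5-C2 was 0.09 Å too long, which counts as a hit. Then comes an N5-C2 distance of 1.40 Å at the product end of the path. Along the bond to the departing oxygen, the path runs from an O8-C2 distance of 1.37 Å at the reactant end of the path to an O8-C2 distance of 1.49 Å at the transition state. The forecast of 1.90 Å for O8-C2 was 0.41 Å too long.

Lengths alone leave the electronic side of the step open. In what follows, by bond order is meant the Wiberg bond order in the IAO basis, by charge the IAO charge, at B3LYP-D3(BJ)/def2-SVP. How does charge move at the atoms of the two changing bonds? On the nitrogen side the calculation has a charge of -0.26 e on N5 at the reactant end of the path against a charge of -0.16 e on N5 at the transition state. At the carbonyl carbon stands a charge of 0.41 e on C2 at the reactant end of the path against a charge of 0.40 e on C2 at the transition state. At the oxygen stands a charge of -0.31 e on O8 at the reactant end of the path against a charge of -0.32 e on O8 at the transition state.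

How far have the bonds come by the saddle point? The two bonds at C2 have an N5-C2 bond order of 0.44 and an O8-C2 bond order of 0.77. The chain adds a C7-C9 bond order of 1.19 and a C1-O8 bond order of 1.19. Its two drawn double bonds stand at an N5-C7 bond order of 1.69 and a C9-C1 bond order of 1.61. N5-C2 has covered 40% of the way to its product bond order, and O8-C2 has covered 22% of the way to its product bond order. On average the two forming and breaking bonds stand at 31% of their change in bond order. The blind forecast that the transition state would be central does not hold: the saddle point is early.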